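`Cc1cccc(-[n:5]2[n:2][c:9](C)[o:1][c:6]2=O)c1`

Bonds to make and break, by label: C9-O1, N5-C6, C9-N2, C6-O1, all in `Cc1cccc(-[n:5]2[n:2][c:9](C)[o:1][c:6]2=O)c1>>Cc1cccc([N-:5][N+:2]#[C:9]C)c1.O=[C:6]=[O:1]`. The step drawn here, read from left to right, is a loss of carbon dioxide from a 1,3,4-oxadiazol-2(3H)-one to a nitrile imine.

Reactant first, as a note to self. It is one molecule with two rings. The five-membered ring runs N5, N2, C9, O1, C6 and back to N5. With its double bonds placed, it has C9-N2 as a double bond inside the ring and a carbonyl group on C6, whose oxygen stands outside the ring and carries no label. O1 is the ring oxygen, bonded to C9 and C6. N5 is the ring nitrogen that bears the second ring, a phenyl ring with a methyl group meta to N5. C9 bears a methyl group of its own. N2 has just its two ring neighbours, N5 and C9. C6 has three neighbours: N5, O1 and the carbonyl oxygen.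

Now the changes. Two bonds break, C9-O1 and N5-C6, and both are ring bonds. That cuts the ring at two places and leaves two fragments: C6 with O1 and the carbonyl oxygen, and the chain N5, N2, C9. No new bond joins atoms that were unbonded in the reactant. N2-N5 is drawn as a single bond on both sides of the arrow. None of the bonds in the phenyl ring or the methyl groups changes as drawn, so the phenyl ring stays on N5 and the methyl group stays on C9.

One molecule on the left, two on the right. C9-N2 rises to a triple bond in `C[C:9]#[N+:2][N-:5]c1cccc(C)c1`, where N2 now bears a formal positive charge and N5 a formal negative charge. C6-O1 rises to a double bond in `O=[C:6]=[O:1]`, where C6 now bears two double bonds to oxygen.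

In this class one molecule passes through the saddle point; level, geometries and harmonic frequencies: B3LYP-D3(BJ)/def2-SVP; an ideal gas, 298.15 K, 1 atm; barriers count from the reactant at its lowest located minimum. A Gibbs free energy of activation adds to the electronic barrier the changes in zero-point energy, thermal enthalpy and, times minus the temperature, entropy. This reaction's barrier: 54.3 kcal/mol in electronic energy, 48.0 kcal/mol in free energy; the correction is -6.3 kcal/mol. By itself the entropy term is -3.6 kcal/mol: on one molecule's way to the saddle point, translation and nearly all rotation stay as they were. Four in five of 83 counted reactions of the class show a correction from -5.7 kcal/mol to -4.2 kcal/mol, median -5.0 kcal/mol; here it lies under that range. For a further reaction of the class: its electronic barrier less 5.0 kcal/mol, margin 0.8 kcal/mol: enough in at least four of five counted reactions. Here: 49.3 kcal/mol with the median correction, 48.0 kcal/mol by the calculation: 1.3 kcal/mol apart, outside the margin.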